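The bromo member: `O=[C:2]=[CH:3]Br.FC(F)(F)[CH:1]=[O:6]>>O=[C:2]1[C@H:3](Br)[C@H:1](C(F)(F)F)[O:6]1`

The fluoro member: `O=[C:2]=[CH:3]F.FC(F)(F)[CH:1]=[O:6]>>O=[C:2]1[C@@H:3](F)[C@@H:1](C(F)(F)F)[O:6]1`

As drawn, from left to right, either reaction is a [2+2] cycloaddition of a ketene with a carbonyl compound to a beta-lactone.

Both reactions use the same aldehyde, trifluoroacetaldehyde, and both start from a ketene with one hydrogen and one halogen on its end carbon. In the aldehyde, C1 is the carbonyl carbon and O6 is its oxygen, and C1 also carries a hydrogen and the trifluoromethyl group. In each ketene, C2 is the central carbon, double-bonded to C3 on one side and to an unlabelled oxygen on the other. Two bonds form in both members: C3-C1 and C2-O6. C3-C2 drops to a single bond, and C1-O6 drops to a single bond. The unlabelled oxygen stays on C2 as a carbonyl oxygen. The one group that differs is the halogen on C3: bromine in the bromo member, fluorine in the fluoro member. That halogen sits directly on a reacting atom, C3, one end of the new C3-C1 bond. The trifluoromethyl group sits on C1, the other end of that bond. Each product is a four-membered ring of three carbons and one oxygen, a bromo beta-lactone from the bromo member and a fluoro beta-lactone from the fluoro member.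

Gaps of 1.0 kcal/mol or less are left uncalled; electronic energy and the level B3LYP-D3(BJ)/def2-SVP apply to every barrier here; the energies in both media rest on the geometries optimised in the gas phase; either member's barrier starts from the separated molecules.

The bromo member's barrier stands at 13.4 kcal/mol and the fluoro member's at 8.1 kcal/mol in the gas phase: the fluoro member has the lower barrier, by 5.3 kcal/mol.

In a conductor-like polarizable continuum model of toluene the calculation gives 13.6 kcal/mol for the bromo member and 8.7 kcal/mol for the fluoro member: the fluoro member has the lower barrier, by 4.9 kcal/mol.

The barriers move by +0.2 kcal/mol for the bromo member and by +0.6 kcal/mol for the fluoro member between the gas phase and the conductor-like model of toluene; the gap, the fluoro member's barrier less the bromo member's, goes from -5.3 kcal/mol to -4.9 kcal/mol: a move of 0.4 kcal/mol.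

Over 458 counted pairs, made of 356 reactions of this class, 0.5 kcal/mol is the median size of a barrier's move and 0.3 kcal/mol that of a gap's; eight of ten gaps move by 0.7 kcal/mol or less; among the 335 pairs with a called gap in the gas phase the order is the same in the conductor-like model of toluene for 318, the other way round for none and too close to call for 17; this pair is among those counted.

With a further pair of the class in view, the gap in the gas phase stands for the gap in the conductor-like model of toluene, give or take 0.7 kcal/mol in eight cases of ten; a barrier by itself moves by 0.5 kcal/mol in the median, more than a gap (0.3 kcal/mol) but less than twice as far; what is counted is what the change of medium does to a pair's gap, not the error of the continuum model.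

Here the gap moves by 0.4 kcal/mol, which is within the allowance of 0.7 kcal/mol; the pair's order holds: the fluoro member has the lower barrier in the gas phase and in the conductor-like model of toluene.

How often such an estimate holds was counted on some computed cases of the class; for further cases it may hold less often.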